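`C[C:5]([CH3:4])=[C:10](C)[CH-:1][N+:2]#[C:8]C#N>>C[C:5](=[CH2:4])/[C:10](C)=[CH:1]\[N:2]=[CH:8]\C#N`

`C[C:5]([CH3:4])=[C:10](C)[CH-:1][N+:2]#[C:8]c1ccccc1F>>C[C:5](=[CH2:4])/[C:10](C)=[CH:1]\[N:2]=[CH:8]\c1ccccc1F`

One class holds both reactions shown: taken from left to right as drawn, either one is a [1,6] shift of hydrogen from a methyl group, cis to the dipole on the far carbon of the vinyl group, to the nitrile carbon of a C-vinyl nitrile ylide, giving a 2-azatriene.

Same in both members: the chain C4, C5, C10, C1, N2, C8, with one methyl group on C5 and one on C10, and the same changes of bonds along that chain. Only the group on C8 differs.

Left-hand side, both members: the nitrile ylide, with a negative charge drawn on C1 and a positive charge on N2. C1 carries the vinyl unit, C10 and C5. C4 is still a methyl group on C5, and H4 is one of its hydrogens. C8 has no hydrogen.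

Right-hand side, both members: an open chain with no formal charges, ending in a methylene group at C4. C8 now bears the former H4.

Bond changes, told once for both: H4-C8 forms and H4-C4 breaks. C4-C5 rises to a double bond, C10-C1 rises to a double bond, and C5-C10 drops to a single bond. The nitrogen-carbon triple bond of the ylide is a double bond on the right-hand side.

The changed group: the cyano member has a cyano group on C8, and the 2-fluorophenyl member has a 2-fluorophenyl group there, bonded through a ring carbon. On both sides the group stands directly on C8, an atom whose bonds change. The fluorine sits on the ring carbon next to the one bonded to C8.

At neither level is a structure relaxed again: reactants and products stand as optimised at B3LYP-D3(BJ)/def2-SVP; which member has the lower, that is the more negative, reaction energy is said only for differences above 1.0 kcal/mol; the four reaction energies are electronic energies, computed for the gas phase; for both members the reaction energy is taken between the reactant and the product, each at its lowest located minimum, right-hand side less left-hand side.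

At B3LYP-D3(BJ)/def2-SVP the cyano member shows a reaction energy of -20.3 kcal/mol, the 2-fluorophenyl member one of -25.2 kcal/mol; the two differ by 4.9 kcal/mol, with the 2-fluorophenyl member the lower.

For the reaction energy at B3LYP-D3(BJ)/def2-TZVP the calculation returns -21.1 kcal/mol for the cyano member and -26.1 kcal/mol for the 2-fluorophenyl member, so that the 2-fluorophenyl member lies 5.0 kcal/mol lower.

On paper, the 2-fluorophenyl member's reaction forwards and the cyano member's backwards add up to an exchange, whose energy is the 2-fluorophenyl member's reaction energy less the cyano member's.

From B3LYP-D3(BJ)/def2-SVP to B3LYP-D3(BJ)/def2-TZVP, -0.8 kcal/mol is the shift of the cyano member's reaction energy and -0.9 kcal/mol that of the 2-fluorophenyl member's; that takes the difference from -4.9 kcal/mol to -5.0 kcal/mol: a change of 0.1 kcal/mol.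

Within the class (123 counted pairs from 113 reactions), the median shift of a reaction energy is 0.7 kcal/mol in size, the median change of a difference 0.4 kcal/mol; eight in ten differences change by 0.7 kcal/mol or less; for the 88 pairs that can be ranked at B3LYP-D3(BJ)/def2-SVP, the ranking at B3LYP-D3(BJ)/def2-TZVP is the same in 77, reversed in none and too close to call in 11; the pairs counted for the class include this pair.

For one more pair from the class, the difference at B3LYP-D3(BJ)/def2-SVP is kept as the estimate at B3LYP-D3(BJ)/def2-TZVP, with 0.7 kcal/mol either way covering eight cases out of ten; in 77 of the 88 ranked pairs the lower member stays the same; single reaction energies are shifted more, but less than twice as much: 0.7 kcal/mol against 0.4 kcal/mol in the median; whether either level is right in itself, these counts do not say.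

This pair: a change of 0.1 kcal/mol in the difference, within the 0.7 kcal/mol that covers eight pairs in ten; at B3LYP-D3(BJ)/def2-SVP as at B3LYP-D3(BJ)/def2-TZVP, the lower reaction energy belongs to the 2-fluorophenyl member.

How often such an estimate holds was counted on some computed cases of the class; for further cases it may hold less often.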